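Question: for the step `CC[C:2]#[N+:9][CH-:7][C:3](C)=[CH2:4]>>CC[C:2]1=[N:9][CH:7]=[C:3](C)[CH2:4]1`, what is meant by its barrier, from where is that barrier counted, and how does the number depend on the level of theory and the medium?

C2 carries an ethyl group and is drawn triple-bonded to the positively charged N9. N9 is bonded to C7, a carbon with one hydrogen and the negative charge. C7 is bonded to C3, which carries a methyl group and is double-bonded to the methylene end C4. The two ends of this chain are C2 and C4. On the right of the arrow, the new bond C2-C4 forms, C7-C3 rises to a double bond and C3-C4 drops to a single bond. C2-N9 is drawn triple on the left and double on the right. The product is drawn as a five-membered ring, and both formal charges are gone from it.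

As drawn, from left to right, this step is a 1,5-electrocyclisation of a C-vinyl nitrile ylide.

From which point is the barrier counted, how high is it from there, and how far does it move with the level and with a solvent model?

Unless something else is named, barriers are counted from the reactant at its lowest located minimum and given in electronic energy, in the gas phase, at ωB97M-V/def2-TZVP//B3LYP-D3(BJ)/def2-SVP. On this count the calculation arrives at a barrier of 10.6 kcal/mol at ωB97M-V/def2-TZVP//B3LYP-D3(BJ)/def2-SVP in the gas phase, in electronic energy, above the reactant at its lowest located minimum.

The reactant is one molecule, and the count starts on that molecule. Its lowest minimum is one zero, and the minimum at the reactant end of the path is a second. From that second zero the step has a barrier of 10.2 kcal/mol at ωB97M-V/def2-TZVP//B3LYP-D3(BJ)/def2-SVP in the gas phase, in electronic energy, above the minimum at the reactant end of the path.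

Next comes the level of theory. Keeping the structures of the saddle point and of the minima on both sides as B3LYP-D3(BJ)/def2-SVP gave them, the barrier in electronic energy above the reactant at its lowest located minimum in the gas phase is 13.3 kcal/mol at B3LYP-D3(BJ)/def2-SVP, 13.6 kcal/mol at M06-2X/def2-TZVP, 12.5 kcal/mol at PBE0-D3(BJ)/def2-SVP, 11.7 kcal/mol at PBE0-D3(BJ)/def2-TZVP and 10.6 kcal/mol at ωB97M-V/def2-TZVP.

Each shift is now read against the level that gave the geometries. For the first comparison, in electronic energy in the gas phase, the change from B3LYP-D3(BJ)/def2-SVP to M06-2X/def2-TZVP//B3LYP-D3(BJ)/def2-SVP moves the barrier, counted from the reactant at its lowest located minimum, by 0.3 kcal/mol: the two values count as about the same. For the second, in electronic energy in the gas phase, the change from B3LYP-D3(BJ)/def2-SVP to PBE0-D3(BJ)/def2-SVP//B3LYP-D3(BJ)/def2-SVP moves the barrier, counted from the reactant at its lowest located minimum, by 0.8 kcal/mol: the two values count as about the same. For the third, in electronic energy in the gas phase, the change from B3LYP-D3(BJ)/def2-SVP to PBE0-D3(BJ)/def2-TZVP//B3LYP-D3(BJ)/def2-SVP lowers the barrier, counted from the reactant at its lowest located minimum, by 1.6 kcal/mol.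

The solvent models come last, each compared with the same reference. For the polar medium, at B3LYP-D3(BJ)/def2-SVP, in electronic energy, a conductor-like polarizable continuum model of acetonitrile in place of the gas phase moves the barrier, counted from the reactant at its lowest located minimum, by 0.7 kcal/mol: the two values count as about the same. With its second model, at B3LYP-D3(BJ)/def2-SVP, in electronic energy, the SMD (solvation model based on density) continuum model of acetonitrile in place of the gas phase moves the barrier, counted from the reactant at its lowest located minimum, by 0.6 kcal/mol: the two values count as about the same. Turning to the other solvent, at B3LYP-D3(BJ)/def2-SVP, in electronic energy, a conductor-like polarizable continuum model of toluene in place of the gas phase moves the barrier, counted from the reactant at its lowest located minimum, by 0.4 kcal/mol: the two values count as about the same. With its second model, at B3LYP-D3(BJ)/def2-SVP, in electronic energy, the SMD (solvation model based on density) continuum model of toluene in place of the gas phase moves the barrier, counted from the reactant at its lowest located minimum, by 0.2 kcal/mol: the two values count as about the same.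

The step ends at the ring `CCC1=NC=C(C)C1`.

It has a -41.3 kcal/mol reaction energy at B3LYP-D3(BJ)/def2-SVP in the gas phase, in electronic energy, between the minima at the two ends of the path.

It also has a -49.7 kcal/mol reaction energy at ωB97M-V/def2-TZVP//B3LYP-D3(BJ)/def2-SVP in the gas phase, in electronic energy, between the minima at the two ends of the path.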